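Look at what sits on the reacting atoms in `Fc1ccccc1[CH2:9][C:5](=[O:3])[N-:1][Cl:7]>>Fc1ccccc1[CH2:9][N:1]=[C:5]=[O:3].[Cl-:7]`. N1 carries the negative charge and the chlorine Cl7. Its other neighbour is C5, a carbonyl carbon double-bonded to O3. C5 also holds C9, a methylene carbon attached to a benzene ring, and that ring has a fluorine on the carbon next to the one holding C9.

What must change from left to right? C9-N1 forms, C9-C5 breaks and N1-Cl7 breaks. C5-N1 rises to a double bond, and Cl7 leaves as a chloride ion. As drawn, from left to right, this step is a Hofmann rearrangement of an N-haloamide anion to an isocyanate and a halide ion.

What would you predict from the structures alone? The forecaster pictured one motion in which C9 would slide from C5 to N1 as the chloride left. The forecaster reasoned that the nitrogen-chlorine bond was already weak. It reasoned that a benzylic carbon would migrate readily because the ring could stabilise partial positive charge on the bridging carbon. It expected the ortho fluorine to dampen that slightly. The anionic nitrogen and the leaving chloride should ease the shift, and the surrounding continuum should help further. The forecaster judged that the step would trade a weak nitrogen-chlorine bond and a carbon-carbon single bond for a strong carbon-nitrogen bond. It also expected the freed chloride to be well solvated, with its charge better dispersed than the charge on the amide nitrogen. So the electronic energy should fall on the way to the products.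

Now you need a convention for the numbers: energies are given in electronic energy at ωB97M-V/def2-TZVP//B3LYP-D3(BJ)/ma-def2-SVP (with p functions on hydrogen) in a conductor-like polarizable continuum model of water, unless something else is named, and a barrier is counted from the reactant at its lowest located minimum; the geometries were optimised in that medium too. How high does the saddle point sit? The calculation finds a barrier in electronic energy above the reactant at its lowest located minimum at ωB97M-V/def2-TZVP//B3LYP-D3(BJ)/ma-def2-SVP (with p functions on hydrogen) in a conductor-like polarizable continuum model of water that comes to 22.5 kcal/mol. As for that height, the blind forecast of 22.0 kcal/mol for the barrier in electronic energy above the reactant at its lowest located minimum at ωB97M-V/def2-TZVP//B3LYP-D3(BJ)/ma-def2-SVP (with p functions on hydrogen) in a conductor-like polarizable continuum model of water was 0.5 kcal/mol too low, which counts as a hit.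

What if you keep the geometries and change the level? On the geometries optimised at B3LYP-D3(BJ)/ma-def2-SVP (with p functions on hydrogen), the saddle point's and those of the minima on both sides, the barrier in electronic energy above the reactant at its lowest located minimum in a conductor-like polarizable continuum model of water comes to 14.8 kcal/mol at B3LYP-D3(BJ)/ma-def2-SVP (with p functions on hydrogen), 22.5 kcal/mol at M06-2X/def2-TZVP, 20.3 kcal/mol at PBE0-D3(BJ)/def2-TZVP and 22.5 kcal/mol at ωB97M-V/def2-TZVP.

Now the medium, which you can follow at the geometry's own level. Going from the gas phase to a conductor-like polarizable continuum model of dichloromethane at B3LYP-D3(BJ)/ma-def2-SVP (with p functions on hydrogen), both on the geometries optimised in a conductor-like polarizable continuum model of water, in electronic energy, lowers the barrier, counted from the reactant at its lowest located minimum, by 2.9 kcal/mol. Next, going from the gas phase to a conductor-like polarizable continuum model of acetonitrile at B3LYP-D3(BJ)/ma-def2-SVP (with p functions on hydrogen), both on the geometries optimised in a conductor-like polarizable continuum model of water, in electronic energy, lowers the barrier, counted from the reactant at its lowest located minimum, by 3.5 kcal/mol. Finally, going from the gas phase to a conductor-like polarizable continuum model of water at B3LYP-D3(BJ)/ma-def2-SVP (with p functions on hydrogen), both on the geometries optimised in a conductor-like polarizable continuum model of water, in electronic energy, lowers the barrier, counted from the reactant at its lowest located minimum, by 3.6 kcal/mol.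

Where does the step lead? The path has a -35.8 kcal/mol reaction energy in electronic energy between the minima at the two ends of the path at ωB97M-V/def2-TZVP//B3LYP-D3(BJ)/ma-def2-SVP (with p functions on hydrogen) in a conductor-like polarizable continuum model of water. The same path shows a -42.8 kcal/mol reaction energy in electronic energy between the minima at the two ends of the path at B3LYP-D3(BJ)/ma-def2-SVP (with p functions on hydrogen) in a conductor-like polarizable continuum model of water. The calculation reports a -32.6 kcal/mol reaction energy in electronic energy between the separate, relaxed molecules of the two sides at ωB97M-V/def2-TZVP//B3LYP-D3(BJ)/ma-def2-SVP (with p functions on hydrogen) in a conductor-like polarizable continuum model of water. The blind forecast of -42.0 kcal/mol for the reaction energy in electronic energy between the separate, relaxed molecules of the two sides at ωB97M-V/def2-TZVP//B3LYP-D3(BJ)/ma-def2-SVP (with p functions on hydrogen) in a conductor-like polarizable continuum model of water was 9.4 kcal/mol too low.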